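Which bonds change in each of the two reactions below, and what climb does the calculation give for each?

`C[C@H]1[C@@H:10]([C:12]#[N:6])[C@H:4]1[CH3:11]` is the starting structure of the first reaction, and `C=[C:3](O[C:5](N)=[O:9])[C:2](C)=O` is that of the second reaction. The starting structure of the first reaction is a cyclopropane with a substituent on each of its three ring carbons. C10 bears the cyano group, which is made up of C12 and N6 joined by a triple bond. C4 bears a methyl group, with C11 as its carbon and H11 as one of its three hydrogens. The unlabelled ring carbon bears another methyl group, and this one stays untouched throughout. Each ring carbon also carries one hydrogen of its own. Seven heavy atoms stand in the molecule: six carbons and one nitrogen.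

The starting structure of the second reaction has no ring at all. C3 carries a double bond to a terminal methylene group, and two further substituents. One of them is the acetyl group, with C2 as its carbonyl carbon. The other is an unlabelled oxygen, which leads on to C5. C5 is the carbon of a carbamate group: it holds an amino group and the carbonyl oxygen O9. The molecule has two carbonyl groups, the one at C2 and the one at C5, and nine heavy atoms in all: five carbons, three oxygens and one nitrogen.

The cyclopropane ends up as `C[C@H]1[CH:10]=[C:12]=[N:6][CH2:11][CH2:4]1`. Two bonds break on the way. C4-C10, a bond of the three-membered ring, breaks, and the ring opens between these two atoms. C11-H11 breaks on the methyl group. Two bonds form. H11 passes from C11 to the ring atom that carries that methyl group, and C4-H11 forms. C11-N6 forms between the methyl carbon and the nitrogen of the cyano group. The cyano group changes in the same step: C12-N6 drops to a double bond, and C10-C12 rises to a double bond. At the end C10, C12 and N6 stand in a chain of two double bonds in a row, and the triple bond is gone. C11 stays attached to C4, and both end as methylene carbons in a new ring. That ring has six atoms: C4, C11, N6, C12, C10 and the unlabelled carbon with its methyl group. The three-membered ring of the start is gone, and nitrogen is now a ring atom. At the transition state the reacting atoms C4, H11, C11, N6, C12 and C10 form a ring of six atoms.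

The carbamate ends up as `C=[C:3]1O[C:5]1(N)[O:9][C:2](C)=O`. C3-C2 breaks, and the acetyl group leaves C3. C2-O9 forms, and the same acetyl group now sits on O9, the carbonyl oxygen of the start. C5-O9 drops to a single bond. C5-C3 forms, and the unlabelled oxygen stays bonded to both of these carbons, so a three-membered ring of two carbons and one oxygen closes. C3 keeps its double bond to the methylene group, which now stands outside the ring. C5 ends with four single bonds: to the ring oxygen, to C3, to the amino group and to O9. The acetyl group keeps its methyl group and its own carbonyl oxygen. Two bonds form and one breaks in this reaction. At the transition state the reacting atoms C5, C3, C2 and O9 form a ring of four atoms.

Read side by side, the two drawings share some plain features. Each has one molecule on the left and one on the right, with the same atoms on both sides. In each a carbon-carbon bond breaks, and in each a new bond joins a carbon to a heteroatom. The atom joined to that carbon is a nitrogen in the first reaction and an oxygen in the second. They part in what travels: a hydrogen in the first reaction, an acetyl group in the second. They part in the rings as well: the first reaction trades a ring of three atoms for a ring of six, and the second goes from an open chain to a ring of three atoms.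

Across the two drawings, in the first reaction a hydrogen is among the atoms whose bonds form or break, in the second reaction none is; both start from one molecule and end as one; the two are paired because their electronic barriers lie within 5.0 kcal/mol, their heavy atoms within three, they share no molecule and are not of one class. Bonds to hydrogen can be counted straight off the starting structures: nine in the first reaction and seven in the second.

Each barrier is counted from the minimum at the reactant end of the path; all stand at ωB97M-V/def2-TZVP on geometries from B3LYP-D3(BJ)/def2-SVP in the gas phase. A frequency calculation at B3LYP-D3(BJ)/def2-SVP gives the zero-point and thermal terms; the temperature is 298.15 K. The cyclopropane with its cyano group comes first below, the open-chain carbamate right behind it. The barrier of the first reaction, kind by kind, in kcal/mol: 83.8 (electronic energy), 80.0 (with zero-point energy), 79.8 (enthalpy), 80.6 (free energy, harmonic, 1 atm), 80.6 (free energy, low modes after Grimme, 1 M). For the second reaction, in kcal/mol: 83.1 in electronic energy, 80.9 with zero-point energy, 80.7 as an enthalpy, 81.7 as a free energy (harmonic, 1 atm), 81.4 as a free energy (low modes after Grimme, 1 M).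

The left side of each drawing holds a single molecule. From 1 atm to 1 M neither free-energy barrier moves: in each reaction one species becomes one saddle point. The low modes' treatment after Grimme moves the first reaction's barrier by 0.0 and the second's by -0.3 kcal/mol in the last step, apart from the standard state.

In electronic energy and in free energy (low modes after Grimme, 1 M) alike the two barriers lie within 1.0 kcal/mol of each other. Zero-point energy gives -1.6, the step to enthalpy 0.0, the step to free energy -0.2 and the last step +0.3 kcal/mol to the first reaction's barrier less the second's: in sum -1.5 kcal/mol, from +0.7 kcal/mol in electronic energy to -0.8 kcal/mol in free energy (low modes after Grimme, 1 M); a plus raises the first reaction's barrier against the second's. The largest of the four parts is that of zero-point energy; that step leads in 74 of every 100 pairs of this kind (a hydrogen at the changing bonds in one reaction alone; both from one molecule to one) drawn as this one is, computed alike, in which one step leads at all. With zero-point energy the first reaction's barrier changes by -3.8 and the second reaction's by -2.2 kcal/mol: the lower step, by 1.6 kcal/mol, is the first reaction's.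

C11-H11 sits on the methyl group that hangs from C4 of the cyclopropane ring. In the calculation, the first reaction has nine modes above 2,500 cm-1 in the reactant and eight at the saddle point; the second has seven and seven; in both the first count equals the number of bonds to hydrogen atoms; C11-H11, the one bond to hydrogen that breaks in the first reaction, stands beside one such mode that is missing at its saddle point; the second reaction has no bond to hydrogen that breaks and keeps every such mode. With the stretches of the bonds to hydrogen on one side and everything else on the other, the modes above 2,500 cm-1 move the first reaction's barrier by -4.0 and the second's by -0.1 kcal/mol: the first reaction's part is the lower by 3.9 kcal/mol; all other modes together move the first's by +0.2 and the second's by -2.1 kcal/mol. For this pair of a cyclopropane and a carbamate, as in 79 of 100 pairs of this kind, the reaction with a hydrogen among the atoms whose bonds form or break has the lower zero-point step; this share is counted over all pairs of the kind, and asks only which zero-point step is the lower. The modes above 2,500 cm-1 are the stretches of the bonds to hydrogen; in the first reaction the hydrogen whose bond breaks has no such stretch at the saddle point, and that stretch's zero-point energy comes off the barrier; the modes above 2,500 cm-1 put 3.9 kcal/mol between the two zero-point steps, and all other modes together take back 2.3 kcal/mol of it.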